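Before trusting any figure, look at what is drawn: `c1(OC)cc(-c2c[c:9]([O-:8])c3c(ccc(c3)OC)n2)ccc1.C[CH2:5][Br:2]>>[CH2:5](C)[O:8][c:9]1c2cc(OC)ccc2nc(c1)-c1cccc(c1)OC.[Br-:2]`. O8 carries the negative charge and sits on C9, a ring carbon with a hydrogen-bearing ring carbon on one side and a ring-fusion carbon on the other. C5 is a methylene carbon that bears a methyl group and Br2. The two methoxy groups and the methoxyphenyl ring stand on none of the reacting atoms. On the right of the arrow, O8-C5 is a new bond, C5-Br2 is lost, and Br2 appears as bromide.

The step is a halide displacement at carbon by an aryloxide.

What has to be known? How high is the saddle point of this step, in which kind of energy, and counted from what? To fix the terms, energies are gas-phase electronic energy, measured from the separate molecules, if nothing else is said. The neural network potential OrbMol v2 provided both geometries and energies. On those terms the calculation shows a 3.1 kcal/mol barrier, in electronic energy, above the isolated molecules. The path began from a single initial conformer.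

Is that bare figure the one to quote, or does another kind of energy change the answer? The next kind here is free energy, and its treatment of soft vibrations needs stating. In the treatment of low modes after Grimme, each vibration's entropy lies between that of a harmonic oscillator and that of a free rotor, the softer the vibration the closer to the rotor, while zero-point energy and enthalpy stay harmonic. The same saddle point then stands at a 16.7 kcal/mol barrier, in free energy (1 atm, 298 K, low modes after Grimme), above the isolated molecules. Free energy instead of electronic energy lifts the barrier measured from the separated molecules by 13.6 kcal/mol.

One question remains: from where does the count run? The two partners also form a bound pair, and that minimum offers a second zero. The saddle point then stands at a 14.3 kcal/mol barrier, in electronic energy, above the complex of the two partners. Counting from the two partners' complex instead of the separated molecules puts 11.2 kcal/mol on the electronic barrier. On the free-energy side, the calculation places it at a 15.2 kcal/mol barrier, in free energy, above the two partners' complex. The potential stands in for ωB97M-V in def2-TZVPD.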